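`CCC/[C:4](C)=[S+:6]/[O-:1].COC(=O)C[C:3]#[CH:2]>>CCC[C@:4]1(C)[S:6][O:1][CH:2]=[C:3]1CC(=O)OC`

`CCC/[C:4](C)=[S+:6]/[O-:1].CC(C)[C:3]#[CH:2]>>CCC[C@@:4]1(C)[S:6][O:1][CH:2]=[C:3]1C(C)C`

The two reactions shown share their class: either one, taken from left to right as drawn, is a 1,3-dipolar cycloaddition of a sulfine (a thiocarbonyl oxide) to an alkyne.

Same in the (methoxycarbonyl)methyl member and the isopropyl member: the sulfine on the left-hand side. C4 carries a propyl group and a methyl group and is double-bonded to S6, and S6 holds O1. S6 bears the formal plus charge, O1 the formal minus. The partner on the left is a terminal alkyne, C3 triple-bonded to C2, with a hydrogen on C2. The right-hand side of each reaction is a single molecule: a ring of five atoms running C4, S6, O1, C2, C3 and back to C4, with no formal charges. Two bonds stand there that the left-hand side lacks: C4-C3 forms and O1-C2 forms. C4-S6 drops to a single bond. C3-C2 is triple on the left and double on the right, inside the ring. The one group that changes is the substituent on C3. In the (methoxycarbonyl)methyl member it is a methylene carrying the methyl ester; in the isopropyl member it is the isopropyl group. On both sides of both reactions it is attached directly to C3, an atom whose bonds change: on the alkyne on the left, on the ring's double bond on the right.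

One definition serves both members: right-hand side less left-hand side, taken between the separate, relaxed molecules of the two sides; a difference of 1.0 kcal/mol or less is too close to call; above that, the lower reaction energy is the more negative or less positive one; the structures of reactants and products were optimised once, at B3LYP-D3(BJ)/def2-SVP, and both levels use them; what is compared throughout is the electronic reaction energy in the gas phase.

The reaction energies at B3LYP-D3(BJ)/def2-SVP are -62.2 kcal/mol (the (methoxycarbonyl)methyl member) and -56.7 kcal/mol (the isopropyl member); the (methoxycarbonyl)methyl member's reaction energy is the lower of the two, by 5.5 kcal/mol.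

The (methoxycarbonyl)methyl member has a reaction energy of -42.6 kcal/mol at B3LYP-D3(BJ)/def2-TZVP, the isopropyl member one of -37.9 kcal/mol; the difference comes to 4.7 kcal/mol, and the lower value belongs to the (methoxycarbonyl)methyl member.

The difference, the isopropyl member's reaction energy less the (methoxycarbonyl)methyl member's, is what a formal exchange would cost or give: the isopropyl member's reaction forwards together with the (methoxycarbonyl)methyl member's backwards.

Putting B3LYP-D3(BJ)/def2-TZVP in place of B3LYP-D3(BJ)/def2-SVP shifts the (methoxycarbonyl)methyl member's reaction energy by +19.6 kcal/mol and the isopropyl member's by +18.8 kcal/mol; with its sign, the difference is +5.5 kcal/mol before and +4.7 kcal/mol after the change, 0.8 kcal/mol apart.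

From 500 reactions of this class 617 pairs were formed and counted: by size, reaction energies shift by 18.9 kcal/mol in the median and differences change by 0.6 kcal/mol; eight in ten differences change by no more than 1.3 kcal/mol; a lower member is named at B3LYP-D3(BJ)/def2-SVP in 470 pairs; at B3LYP-D3(BJ)/def2-TZVP that member stays lower in 422, gives way in none, and the call is too close in 48; the pairs counted for the class include this pair.

If a further pair from the class is to be judged, take the difference at B3LYP-D3(BJ)/def2-TZVP to be its value at B3LYP-D3(BJ)/def2-SVP: within 1.3 kcal/mol of that value eight times out of ten; the lower member stays the lower in 422 of 470 pairs that can be ranked; one reaction energy alone shifts by 18.9 kcal/mol in the median, at least double the 0.6 kcal/mol of a difference; the counts compare one setting with the other and give no verdict on either level.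

In this pair the difference changes by 0.8 kcal/mol, within the rule's 1.3 kcal/mol; the ranking is the same both times: the (methoxycarbonyl)methyl member lies lower at B3LYP-D3(BJ)/def2-SVP and at B3LYP-D3(BJ)/def2-TZVP.

How often such an estimate holds was counted on some computed cases of the class; for further cases it may hold less often.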